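A forecaster working blind could see the structures of this step and the bonds that change, and could see no number of any calculation. The step as drawn is `C[OH:2].C=[C:7](C)[CH3:4]>>C=[C:7](C)[O:2]C.[CH4:4]`. Partner A is `C[OH:2]`, which bears H2 and O2, and partner B is `C=[C:7](C)[CH3:4]`, which bears C4 and C7. Read from the drawing, C7 is a doubly bonded carbon with a methylene end and two methyl groups, and one of those methyl groups is C4. O2 carries a methyl group and H2. Four bonds change: H2-C4 and O2-C7 form, while O2-H2 and C4-C7 break. The methyl group of C4 ends as a separate molecule, bound to the former H2, and O2 ends on C7, which keeps its double bond and its other methyl group. The reacting atoms make a ring of four atoms at the transition state.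

The forecaster reasoned that nothing in the two partners would make this exchange easy. It argued that partner B had no acceptor to offer and that partner A should be a poor nucleophile toward it. The forecaster pictured the methyl group of C4 passing between a carbon and a hydrogen with its umbrella inverting. It judged that arrangement to be geometrically demanding, with poor overlap across the small ring. The forecaster reasoned that the barrier should compare with the strength of a sigma bond. The bonds traded on the two sides were thought by the forecaster to leave the step roughly balanced, and it concluded that the transition state should sit midway, with all four bonds partly made or broken. The forecaster expected C4 to stand roughly midway between C7 and H2, so that H2-C4 would be a stretched forming bond. The forecaster expected O2-C7 to stay clearly apart from its length in the product, in a ring that should be fairly compact.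

The height of the climb comes next. Energies are given in electronic energy at ωB97M-V/def2-TZVP//B3LYP-D3(BJ)/def2-SVP in the gas phase, unless something else is named, and a barrier is counted from the separated molecules. A first figure for the climb is a 91.2 kcal/mol barrier in electronic energy above the separated molecules at B3LYP-D3(BJ)/def2-SVP in the gas phase. The second figure is a 97.6 kcal/mol barrier in electronic energy above the separated molecules at ωB97M-V/def2-TZVP//B3LYP-D3(BJ)/def2-SVP in the gas phase, and the blind forecast of 80.0 kcal/mol for the barrier in electronic energy above the separated molecules at ωB97M-V/def2-TZVP//B3LYP-D3(BJ)/def2-SVP in the gas phase lies 17.6 kcal/mol under the calculated value. The two sides of the step are separated by a reaction energy in electronic energy between the separate, relaxed molecules of the two sides at ωB97M-V/def2-TZVP//B3LYP-D3(BJ)/def2-SVP in the gas phase that comes to -3.1 kcal/mol.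

The climb can be divided between the partners at the saddle point. The 11.6 kcal/mol of electronic energy to distort partner A, the 74.3 kcal/mol of electronic energy to distort partner B and the electronic interaction energy of 5.3 kcal/mol between them add up to the barrier of 91.2 kcal/mol in electronic energy above the separated molecules at B3LYP-D3(BJ)/def2-SVP in the gas phase. Between the frontier orbitals, the gap from the HOMO of partner A to the LUMO of partner B at B3LYP-D3(BJ)/def2-SVP, 7.8 eV, is smaller than the gap from the HOMO of partner B to the LUMO of partner A at B3LYP-D3(BJ)/def2-SVP, 8.1 eV.

The distribution of electrons is the next matter. In what comes now, the bond orders are of Wiberg's kind, in the IAO basis and the charges are IAO charges, at B3LYP-D3(BJ)/def2-SVP. Partner A has given up 0.15 e of charge at the transition state, and partner B has taken up 0.15 e of charge at the transition state. On partner B, the calculation shows C4 with a charge of -0.39 e at the reactant end of the path and C4 with a charge of -0.63 e at the transition state. On partner A, the oxygen appears as O2 with a charge of -0.53 e at the reactant end of the path and O2 with a charge of -0.40 e at the transition state.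

The saddle point carries a single imaginary frequency of 1447i cm-1. Of the stretching of the four forming and breaking bonds in the imaginary mode, H2-C4 makes up 58%, and of the stretching of the four forming and breaking bonds in the imaginary mode, O2-H2 makes up 39%.

The geometry of the four-atom ring can now be taken bond by bond. The bond forming at C4 shows an H2-C4 distance of 1.10 Å at the product end of the path and an H2-C4 distance of 1.52 Å at the transition state. The forecast of 1.45 Å for H2-C4 is 0.07 Å shorter than the calculated value and counts as a hit. The bond forming at C7 shows an O2-C7 distance of 1.36 Å at the product end of the path and an O2-C7 distance of 1.75 Å at the transition state; the forecast of 1.95 Å for O2-C7 is 0.20 Å longer than the calculated value. Of the bonds that break, the one to hydrogen shows an O2-H2 distance of 0.97 Å at the reactant end of the path and an O2-H2 distance of 1.11 Å at the transition state. The carbon-carbon bond shows a C4-C7 distance of 1.51 Å at the reactant end of the path and a C4-C7 distance of 2.14 Å at the transition state.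

How far each bond has come is read from the bond orders. The forming bonds carry H2-C4 with a bond order of 0.28 and O2-C7 with a bond order of 0.54. The breaking bonds carry O2-H2 with a bond order of 0.51 and C4-C7 with a bond order of 0.41. On the forming side, H2-C4 stands at 29% of its change in bond order, and O2-C7 stands at 51% of its change in bond order. On the breaking side, O2-H2 stands at 42% of its change in bond order, and C4-C7 stands at 60% of its change in bond order. Over the whole ring, the four forming and breaking bonds have made 45% of their change in bond order on average. The blind forecast that the transition state would be central holds: the saddle point is central.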